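As drawn in `C/[CH:3]=[C:7](N)/[CH:9]=[C:8](\C)O>>C[CH:3]1[C:7]2(N)[CH:9]1[C:8]2(C)O`, C7 carries an amino group, C8 a hydroxyl group and a methyl group, C3 a methyl group and a hydrogen, and C9 a hydrogen alone. A class here gathers steps in which the same bonds change; in this step two carbon-carbon bonds form and two carbon-carbon double bonds become single bonds; its fellow members are steps that start from one molecule, from a public data set, recomputed here. Of a structure only the changing bonds, and which of them have an atom in common, decide on membership; 9 non-hydrogen atoms is the largest member's size.

The reactant is an open-chain diene whose four carbons run C3, C7, C9, C8, so that C7 and C9 are the inner carbons and C3 and C8 the outer ones. The double bond C7-C3 with its amino group is an enamine unit, and the double bond C8-C9 with its hydroxyl group is an enol unit. C8-C7 forms across C9, and C9-C3 forms across C7. C7-C3 drops to a single bond, and C8-C9 drops to a single bond. At the saddle point the reacting atoms form a ring of four atoms. The product is an isomer of the reactant, a bicyclobutane: two three-membered rings, one of C3, C7 and C9, the other of C7, C8 and C9, share the atoms C7 and C9. C7 and C9 are now each bonded to the other three ring carbons, and C3 and C8 are each bonded to C7 and C9 within the skeleton.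

Both barriers are electronic energies in the gas phase, counted from the minimum at the reactant end of the path, on geometries from B3LYP-D3(BJ)/def2-SVP. From B3LYP/def2-SVP to B3LYP-D3(BJ)/def2-SVP this step's barrier goes from 73.2 kcal/mol to 72.7 kcal/mol: by -0.5 kcal/mol. Its class, 53 steps computed alike, has a median of -0.3 kcal/mol for that change, with eight of ten from -1.6 kcal/mol to +0.1 kcal/mol: this step lies inside that span. In the median the class hardly moves, by -0.3 kcal/mol: what matters is the allowance; for a next step computed alike expect the barrier at B3LYP-D3(BJ)/def2-SVP within 1.3 kcal/mol of its barrier at B3LYP/def2-SVP plus the class's median: it held in eight of ten or more of these steps. With nothing added this step's barriers at B3LYP/def2-SVP and at B3LYP-D3(BJ)/def2-SVP lie 0.5 kcal/mol apart; the sum with the median, 72.9 kcal/mol, is 0.2 kcal/mol off, within the allowance. This step is itself among the 53 steps counted.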